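The forecaster's first thought went to the drawing you have in front of you: `C(c1cc(OC)c(O)c(OC)c1)c1c(nccc1/[NH+:7]=[C:1](\c1ccc(cc1)F)C)N.[c:3]1([cH:6]cc[nH:5]1)C.P(Oc1ccccc1)(Oc1ccccc1)([O-])=O>>c1(ccnc(c1Cc1cc(c(c(OC)c1)O)OC)N)[NH:7][C@@:1]([C@@H:6]1C=C[NH+:5]=[C:3]1C)(C)c1ccc(F)cc1.c1cccc(OP(=O)(Oc2ccccc2)[O-])c1`

The step is an addition of an indole or pyrrole to an iminium ion, with a phosphate beside both.

What can you read off that drawing? C1-C6 forms, N7-C1 drops to a single bond, C6-C3 drops to a single bond, and C3-N5 becomes a double bond. The positive charge is drawn on N7 in the reactant and on N5 in the product. The diphenyl phosphate is drawn the same on both sides.

So what did the forecaster make of it? The forecaster reasoned that attack at a carbon carrying both a methyl group and a fluoroaryl group would cost energy. The forecaster thought that the aryl group would stabilise the cation by conjugation. It argued, probably mistakenly, that the aminopyridine on N7 would push electron density toward the iminium and lower its electrophilicity; with N7 para to the ring nitrogen and meta to the amino group, that ring more likely withdraws density. Attack through C6, a beta position of the pyrrole, should be less favourable than attack at an alpha position. The forecaster judged that the pyrrole ring would pay for losing its ring stabilisation.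

And the phosphate? The forecaster pictured the charge moving away from its contact with the phosphate at N7. That shift should carry an electrostatic penalty, and a bridge from the phosphate toward N5 should offset part of it. The forecaster assumed that the product would lie above the reactants or level with them, and it inferred a fairly late transition state. That picture should give a forming C1-C6 bond shorter than in an early addition. The forecaster concluded with one figure for the barrier and one for that bond.

Now you turn to the energy. Energies are gas-phase electronic energy, measured from the starting minimum, save where noted; in that minimum the molecules form one complex. Both geometries and energies were computed with the neural network potential OrbMol v2.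

How high is the climb? For this step the computation finds a barrier of 21.8 kcal/mol. The blind guess of 18.0 kcal/mol for the barrier lay 3.8 kcal/mol too low. The path was followed from a single starting conformer.

What of the product side? Here you get a reaction energy that comes to 14.3 kcal/mol from the first minimum to the last, the products lying together as an ion pair.

Now look at the bonds. Wiberg bond orders stem from GFN2-xTB. The saddle point has C1-C6 with a bond order of 0.45 in the transition state. Beside it stand N7-C1 with a bond order of 1.28, C6-C3 with a bond order of 1.21 and C3-N5 with a bond order of 1.44.

What does the new bond look like in the product? There you find a C1-C6 separation of 1.61 Å at the end of the path. And at the saddle point? The computed structure has C1-C6 measuring 2.02 Å in the transition structure. The guess of 2.02 Å for C1-C6 proved right to the printed digit. The potential was trained to match ωB97M-V with def2-TZVPD. The energy of the saddle point was raised by four tenths of a kcal/mol, to agree with DFT on steps of this kind.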